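On the reacting atoms of `C/[C:2]([O:8][CH:7]=O)=[CH:1]\N>>C[C:2](=[O:8])[CH:1](N)[CH:7]=O`, the drawing shows a methyl group and the oxygen O8 of a formyloxy group at C2, and an amino group and one hydrogen at C1. A carbon-carbon bond forms, a carbon-oxygen bond breaks, a carbon-oxygen single bond becomes a double bond and a carbon-carbon double bond becomes a single bond: this pattern the step shares with the other members of its class, steps that start from one molecule, all from a public data set, all recomputed alike. Membership goes by the changing bonds and by which of them share an atom, not by what else the molecule bears; the largest member has 10 non-hydrogen atoms. The reactant is one open-chain molecule whose sole carbon-carbon double bond is C2-C1. The carbon C2 bears no hydrogen, and it is joined through O8 to the formyl carbon C7, which carries one hydrogen and a doubly bonded oxygen of its own. The nitrogen of the amino group stands directly on C1. The four reacting atoms are linked as a chain running C1, C2, O8, C7, with C1 and C7 as its two ends. C7-C1 forms between those ends, and C7-O8 breaks. C2-O8 rises to a double bond, and C2-C1 drops to a single bond. At the saddle point the reacting atoms form a ring of four atoms. In the product `C[C:2](=[O:8])[CH:1](N)[CH:7]=O`, C2 is a ketone carbon bearing the methyl group, and C1 bears the amino group, one hydrogen and the formyl group through the new bond. Barriers from the minimum at the reactant end of the path, in electronic energy, in the gas phase, on geometries optimised at B3LYP-D3(BJ)/def2-SVP. 50.9 kcal/mol at B3LYP-D3(BJ)/def2-SVP, 51.1 kcal/mol at ωB97M-V/def2-TZVP: this step's barrier moves by +0.2 kcal/mol between the two. The class's own record, 82 steps computed alike: a median move of +1.4 kcal/mol, eight of ten from -0.2 kcal/mol to +2.8 kcal/mol: this step lies inside that span. Here the allowance outweighs the class's median move, +1.4 kcal/mol; for a next step of this class computed alike, add the class's median to its barrier at B3LYP-D3(BJ)/def2-SVP and allow 1.6 kcal/mol either way for the barrier at ωB97M-V/def2-TZVP: it held in eight of ten or more of these steps. This step's own barriers, 50.9 kcal/mol at B3LYP-D3(BJ)/def2-SVP and 51.1 kcal/mol at ωB97M-V/def2-TZVP, differ by 0.2 kcal/mol; the sum with the median, 52.3 kcal/mol, is 1.2 kcal/mol off, within the allowance; here the barrier at B3LYP-D3(BJ)/def2-SVP taken as it is lies nearer than the sum. The 82 steps counted include this step.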